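Which groups sit on the reacting atoms of `C[C:5](C)=[S+:6][O-:4].Fc1cc(F)cc([C:1]#[CH:7])c1>>C[C:5]1(C)[S:6][O:4][CH:7]=[C:1]1c1cc(F)cc(F)c1`? C5 carries two methyl groups and is drawn with a double bond to S6. S6 bears a formal positive charge, and O4, joined to S6 by a single bond, bears a formal negative one. In the alkyne, C1 carries a phenyl ring with two fluorine atoms, both meta to the point of attachment. C7 is the terminal carbon and carries one hydrogen. C1 and C7 share a triple bond.

Which ends meet? The chain of C5, S6 and O4 has a carbon at one end and an oxygen at the other, and the alkyne offers two different carbons. The product settles the pairing. Two bonds form: C5-C1 and O4-C7. So the carbon with the two methyl groups meets the carbon with the aryl ring, and the oxygen meets the carbon with the hydrogen.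

What becomes of the bonds that are already there? C5-S6 drops to a single bond. C1-C7 drops to a double bond. S6-O4 is drawn single on both sides. The formal charges on S6 and O4 are absent from the product as drawn.

What does the product look like? It holds a ring of five atoms, in the order C5, S6, O4, C7, C1. C5 now has four single bonds: to its two methyl groups, to S6 and to C1. C1 keeps the aryl ring, and C7 keeps its hydrogen and gains O4 as a neighbour.

Where do the new bonds arise? Both belong to the same step, and at its saddle point the reacting atoms form a ring of five atoms.

How high is the barrier of this step?

Energies are electronic, at B3LYP-D3(BJ)/def2-SVP; the barrier is counted from the complex of the two partners; each number in a solvent rests on single points at the gas-phase geometries and is set against the gas phase; 0.5 kcal/mol or less counts as about the same. The calculation gives the step a barrier of 20.3 kcal/mol in the gas phase.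

The conductor-like model raises the barrier by 2.1 kcal/mol in acetonitrile and raises it by 1.1 kcal/mol in toluene. SMD raises the barrier by 1.6 kcal/mol in acetonitrile and raises it by 0.6 kcal/mol in toluene. Which of the two continuum models is used, the conductor-like one or SMD, moves the barrier by no more than 0.5 kcal/mol for either solvent.

Charges are IAO charges. The labelled atoms are C5, S6 and O4 of the chain and C1 and C7 of the alkyne, where C5-C1 and O4-C7 form, C5-S6 drops to a single bond, C1-C7 drops to a double bond and S6-O4 is drawn single on both sides. The labelled atoms bear 0.49 e less charge, whatever its sign, at the transition state than at the reactant end of the path. Take 100 steps computed alike whose labelled atoms bear over 0.10 e less charge, signs aside, at the transition state: acetonitrile in the conductor-like model lowers the barrier in 31 of them, leaves it about the same in 36 and raises it in 33; this step is among the 33 with the higher barrier; in SMD acetonitrile raises this step's barrier. The def2-SVP basis is too small for the bonds of oxidised sulfur. With the geometries unchanged, a better level, ωB97M-V/def2-TZVP, gives this step a gas-phase barrier of 29.0 kcal/mol.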